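Start with the frontier orbitals, and name the two molecules for them: partner A is `C[C:5]1=[CH:12]C=[C:3]([N+](=O)[O-])[CH2:8][CH2:6]1`, which bears C3, C5, C6, C8, H6, H8 and C12, and partner B is `N#C/[CH:7]=[CH:9]\C#N`, which bears C7 and C9. Which of the two has electrons to offer the other? The calculation places the HOMO of partner A at -6.6 eV at B3LYP-D3(BJ)/def2-SVP and the HOMO of partner B at -8.5 eV at B3LYP-D3(BJ)/def2-SVP. Opposite them stand the LUMO of partner A at -2.5 eV at B3LYP-D3(BJ)/def2-SVP and the LUMO of partner B at -3.2 eV at B3LYP-D3(BJ)/def2-SVP. Which pairing of a filled with an empty orbital lies closer? Here the gap from the HOMO of partner B to the LUMO of partner A at B3LYP-D3(BJ)/def2-SVP, 5.9 eV, is larger than the gap from the HOMO of partner A to the LUMO of partner B at B3LYP-D3(BJ)/def2-SVP, 3.4 eV.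

What has to happen is fixed by the drawing: `C[C:5]1=[CH:12]C=[C:3]([N+](=O)[O-])[CH2:8][CH2:6]1.N#C/[CH:7]=[CH:9]\C#N>>C[c:5]1[cH:12]c[c:3]([N+](=O)[O-])[cH:8][cH:6]1.N#C[CH2:7][CH2:9]C#N`. As drawn, from left to right, this step is a transfer of two hydrogens from a dihydroarene to an alkene, drawn as one step. Two bonds form, H8-C7 and H6-C9, and two break, H8-C8 and C6-H6. C7-C9 drops to a single bond. A nitro group sits on C3, which is bonded to C8. A methyl group sits on C5, which is bonded to C6. C7 and C9 each bear a cyano group. Do the two hydrogens cross as a pair, or does one leave its ring carbon before the other? And does the nitro group on the neighbouring carbon set the two apart?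

The saddle point has a single imaginary frequency of 1372i cm-1. Its structure has lengths of 1.46 Å for H8-C7 and 1.46 Å for H6-C9 and 1.29 Å for H8-C8 and 1.30 Å for C6-H6 at the transition state. Where did these bonds begin? The breaking bonds have H8-C8 at 1.10 Å at the reactant end of the path and C6-H6 at 1.11 Å. The new bonds arrive at H8-C7 at 1.10 Å at the product end of the path and H6-C9 at 1.10 Å.

How far has the change gone? The charges are IAO charges and the bond orders are of Wiberg's kind, in the IAO basis, at B3LYP-D3(BJ)/def2-SVP. In the calculation, the four forming and breaking bonds have made 41% of their change in bond order on average at the transition state. This is a central transition state. Do the hydrogens really cross as a pair? The optimised structure carries a synchronicity of 0.98 at the transition state. Also, along the path H6-C9 and H8-C7 change together, and along the path C6-H6 and H8-C8 change together. How much charge crosses between the molecules, and in which direction? At this point partner A has given up 0.24 e of charge at the transition state, and partner B has taken up 0.24 e of charge at the transition state.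

How high is the climb? The setting, unless another is named: electronic energy, ωB97M-V/def2-TZVP//B3LYP-D3(BJ)/def2-SVP, the gas phase, with a barrier measured from the complex of the two partners. The climb to this saddle point comes to a barrier of 42.2 kcal/mol at ωB97M-V/def2-TZVP//B3LYP-D3(BJ)/def2-SVP in the gas phase, in electronic energy, above the complex of the two partners. Where does the step end? The calculation closes it with a -33.7 kcal/mol reaction energy at ωB97M-V/def2-TZVP//B3LYP-D3(BJ)/def2-SVP in the gas phase, in electronic energy, between the minima at the two ends of the path.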